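`FC(F)(F)[C:2]#[N+:6][O-:3].C[C:9]1=[CH:7]CCC1=O`

A trifluoromethyl group sits on C2 of `[O-:3][N+:6]#[C:2]C(F)(F)F`, trifluoroacetonitrile oxide, and C2 carries a triple bond to N6. N6 carries a formal positive charge and is bonded to O3, which carries a formal negative charge. The other reactant, `C[C:9]1=[CH:7]CCC1=O`, is a ketone with a five-membered ring that contains one carbon-carbon double bond. Besides the two alkene carbons, the ring holds the carbonyl carbon and two methylene carbons. The alkene carbon C9 bears a methyl group and is bonded directly to the carbonyl carbon. The alkene carbon C7 bears one hydrogen and is bonded to a ring methylene. Two bonds form between the reactants: C2-C7 joins the carbon of the oxide to the hydrogen-bearing alkene carbon, and O3-C9 joins its oxygen to the methyl-bearing alkene carbon. In the transition state the reacting atoms C2, N6, O3, C9 and C7 form a ring of five atoms. In the same step C2-N6 drops to a double bond and C7-C9 drops to a single bond. The product is `C[C@:9]12[O:3][N:6]=[C:2](C(F)(F)F)[C@H:7]1CCC2=O`, a bicycle of two fused five-membered rings. The new ring runs through O3, N6, C2, C7 and C9, and the old ring still holds the ketone. The trifluoromethyl group stays on C2, now the carbon of the carbon-nitrogen double bond of the new ring. The methyl group stays on C9, which now bears O3, C7, the methyl group and the carbonyl carbon. C7 keeps its hydrogen and is bonded to C2, C9 and the ring methylene. The carbonyl group stays next to C9. For this reaction's class there is a card, counted over 31 reactions that we computed ourselves; as drawn, each is a 1,3-dipolar cycloaddition of a nitrile oxide to an alkene, and each has a path that joins its two ends; all of them pair a nitrile oxide with a cyclic enone, and have 13 to 17 non-hydrogen atoms in all. Energies are electronic energies at ωB97M-V/def2-TZVP//B3LYP-D3(BJ)/def2-SVP in the gas phase; a barrier counts from the separated molecules. Eight of ten barriers of the card lie between 7.8 kcal/mol and 14.8 kcal/mol; the median is 11.9 kcal/mol. With each member left out in turn, the median of the others misses its barrier by 2.2 kcal/mol on the mean and comes within two kcal/mol for 58% of them. For this reaction the estimate, the median of the other members, is 11.7 kcal/mol. The calculation gives a barrier of 12.2 kcal/mol. Among the card's barriers this one lies inside the span that holds eight of ten. The estimate came out 0.5 kcal/mol too low, a miss smaller than the card's mean error of 2.2 kcal/mol. At the saddle point, for C2-C7 eight of ten of the card's reactions have 2.10 Å to 2.29 Å, the card estimates 2.20 Å, and the calculation gives 2.17 Å; for O3-C9 eight of ten of the card's reactions have 2.11 Å to 2.58 Å, the card estimates 2.36 Å, and the calculation gives 2.54 Å. The saddle point is early, judged by how far the bond changes have come.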